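On seeing the structures, the forecaster thought of a carbon-hydrogen bond adding across a carbonyl group through a small ring. The reaction is `C[C:3](N)=[O:7].C[CH2:6]O>>C[C@@:3](N)([OH:7])[C@H:6](C)O`, and partner A is `C[CH2:6]O`, which bears C6 and H6, and partner B is `C[C:3](N)=[O:7]`, which bears C3 and O7. The drawn structures fix what must happen. C6-C3 forms and joins the two molecules, C6-H6 breaks, and H6-O7 forms, so the hydrogen leaves the alcohol carbon and ends on the former carbonyl oxygen. C3-O7 drops to a single bond. The reacting atoms C3, O7, H6 and C6 close a ring of four atoms at the transition state.

The forecaster reasoned that such a tight cyclic arrangement would be geometrically and electronically unfavourable, so that the barrier should be very high. It reasoned that the amino group on C3 would feed its lone pair into the carbonyl group and make C3 a reluctant partner. The forecaster argued that the hydroxyl and methyl groups on C6 would weaken the bond to H6 somewhat, but that the small ring could not give the migrating hydrogen the nearly linear passage it would want. The forecaster judged that the delocalisation of the amide would be given up in the product, so the reaction should be near neutral or energy-consuming. From this the forecaster inferred that the transition state would lie late. The bond from C6 to H6 was expected to be substantially stretched there, and the new bond from H6 to O7 was expected to be a good way toward its final length.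

The geometry of the optimised saddle point comes next. It carries a single imaginary frequency of 2012i cm-1, and the hydrogen is the place to look. The breaking bond starts as C6-H6 measuring 1.10 Å at the reactant end of the path, and the saddle point has C6-H6 measuring 1.62 Å at the transition state. The forecast of 1.40 Å for C6-H6 is 0.22 Å shorter than the calculated value. On the other side of the hydrogen, the optimised structure shows H6-O7 measuring 1.15 Å, against H6-O7 measuring 0.97 Å at the product end of the path. For this oxygen-hydrogen distance, the blind forecast of 1.30 Å for H6-O7 at the transition state is 0.15 Å longer than the calculated value and counts as a hit. The carbon-carbon contact appears as C6-C3 measuring 2.33 Å, and the path ends with C6-C3 measuring 1.56 Å at the product end of the path.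

How far each bond has changed is a question of bond orders, and here bond orders are Wiberg bond orders in the IAO basis and charges are IAO charges, at B3LYP-D3(BJ)/def2-SVP. By that count C6-H6 has covered 72% of the way to its product bond order at the transition state, and H6-O7 has covered 52% of the way to its product bond order. For the bond between the two molecules, C6-C3 has covered 24% of the way to its product bond order. On average the three forming and breaking bonds stand at 49% of their change in bond order. As to the place of the saddle point on the path, the blind forecast that the transition state would be late does not hold: the saddle point is central.

The motion along the imaginary mode can be divided among the same three bonds: of the stretching of the three forming and breaking bonds in the imaginary mode, C6-H6 makes up 59%, and of the stretching of the three forming and breaking bonds in the imaginary mode, H6-O7 makes up 41%.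

What remains is the height of the barrier. For the energies, the level is ωB97M-V/def2-TZVP//B3LYP-D3(BJ)/def2-SVP in the gas phase and the energies are given in electronic energy, unless something else is named; a barrier is counted from the separated molecules. The cost can be split between the two molecules at the level of the geometry: the 52.0 kcal/mol of electronic energy to distort partner A, the 13.2 kcal/mol of electronic energy to distort partner B and the electronic interaction energy of 8.0 kcal/mol between them add up to the barrier of 73.2 kcal/mol in electronic energy above the separated molecules at B3LYP-D3(BJ)/def2-SVP in the gas phase. Within that split, the electronic distortion energy of partner A at B3LYP-D3(BJ)/def2-SVP in the gas phase, 52.0 kcal/mol, is larger than that of partner B, 13.2 kcal/mol. With the energy evaluated on the same geometry, the calculation gives a barrier of 76.8 kcal/mol in electronic energy above the separated molecules at ωB97M-V/def2-TZVP//B3LYP-D3(BJ)/def2-SVP in the gas phase. Set against this value, the blind forecast of 66.0 kcal/mol for the barrier in electronic energy above the separated molecules at ωB97M-V/def2-TZVP//B3LYP-D3(BJ)/def2-SVP in the gas phase lies 10.8 kcal/mol under the calculated value.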